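The forecaster thought first of what the ring would have to give up. The reactant is `C[C:8]1=[N:5][CH2:2][CH2:3]O[CH2:4]1`, a six-membered ring holding an oxygen, an imine nitrogen N5 and an imine carbon C8 that carries a methyl group. With its labels it is `C[C:8]1=[N:5][CH2:2][CH2:3]O[CH2:4]1`. The products are `[CH2:3]1[CH2:4]O1` and `[CH2:2]=[N+:5]=[C-:8]C`. Between the two drawings C4-C8 breaks and C3-C2 breaks, while C4-C3 forms. The oxygen keeps both of its methylene neighbours, C3 and C4, so a three-membered ring closes around it. What remains is the chain of C8, N5 and C2, drawn with a negative charge on C8 and a positive charge on N5.

The forecaster judged that neither product would be a comfortable molecule. It reasoned that a small ring and a charge-separated fragment should both cost energy. The transition state was therefore expected to look like the products. The forecaster argued that the methyl group on C8 could help the developing negative charge only slightly. It thought that N5 would also have to pay for changing from a bent to a linear arrangement. The oxygen was expected only to hold C3 and C4 near each other. On these reasons the forecaster expected a barrier above what ordinary ring-shuffling reactions ask for.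

For the geometry, the forecaster reasoned that two ordinary single bonds between carbons should be stretched a good deal at the saddle point, since the new bond would be only partly made there. It guessed that C4-C8 would be the longer of the two, because C8 was thought to pull away readily once the imine flattens.

Now the calculation, geometry first. The reacting atoms form a five-membered ring at the saddle point, and the calculation gives C4-C3 at 1.79 Å and C4-C8 at 2.25 Å and C3-C2 at 2.28 Å at the transition state. Of the two breaking bonds, C4-C8 at the transition state, 2.25 Å, and C3-C2, 2.28 Å, are about the same.

Distances say how things stand in space; bond orders say how the bonding itself has changed. On what these quantities mean: the bond orders are of Wiberg's kind, in the IAO basis and the charges are IAO charges, at B3LYP-D3(BJ)/def2-SVP on the data set's geometries. The calculation gives C4-C3 with a bond order of 0.62 at the transition state, beside C4-C8 with a bond order of 0.33 and C3-C2 with a bond order of 0.35. For the bond from the methylene carbon to nitrogen, the calculation finds C2-N5 with a bond order of 1.34. On how the three main changes compare: at the transition state, C4-C3, C4-C8 and C3-C2 are about equally far along. As an average, the three forming and breaking bonds have made 64% of their change in bond order on average at the transition state. The calculation also gives a synchronicity of 0.98 at the transition state. On the charges, it finds C8 with a charge of 0.08 e at the transition state and C2 with a charge of -0.24 e.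

The remaining question is what all this costs. For the energies, the level is B3LYP-D3/TZVP in the gas phase and the energies are given in electronic energy, unless something else is named; a barrier is counted from the reactant as the data set optimised it on its own. The energies are the RGD1 data set's own, at B3LYP-D3/TZVP; the set assigned the saddle point to this reaction with a trained classifier and reports no path followed from it at a DFT level; bond orders and charges are ours, at B3LYP-D3(BJ)/def2-SVP on the data set's geometries. For the forward direction the calculation gives a barrier of 120.1 kcal/mol in electronic energy at B3LYP-D3/TZVP in the gas phase (above the reactant as the data set optimised it on its own). The balance between the two sides is a reaction energy of 72.6 kcal/mol in electronic energy at B3LYP-D3/TZVP in the gas phase (between the molecules of the two sides, each as the data set optimised it on its own). For the way back, from the small ring and the three-atom fragment, it gives a reverse barrier of 47.5 kcal/mol in electronic energy at B3LYP-D3/TZVP in the gas phase (above the separate products, each as the data set optimised it on its own).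

That leaves the guesses, one at a time. On the height of the climb: the blind forecast of 68.0 kcal/mol for the barrier in electronic energy at B3LYP-D3/TZVP in the gas phase (above the reactant as the data set optimised it on its own) came out 52.1 kcal/mol too low. On where the saddle point lies between the two sides: the blind forecast that the transition state would be late holds: the saddle point is late. On the bond to the imine carbon: the blind forecast of 2.30 Å for C4-C8 at the transition state came out 0.05 Å too long, which counts as a hit. On the bond between the two methylene carbons: the forecast of 2.15 Å for C3-C2 came out 0.13 Å too short, which counts as a hit.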